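`CO[B-:8](OC)([c:4]1ccccc1Cl)[N:7](C)[Cl:5]`

Start with what sits around the reacting atoms. Boron B8 has a formal negative charge and holds four groups: two methoxy groups, the aryl ring through C4, and N7. The ring has a chlorine on the carbon next to C4. N7 carries a methyl group and the chlorine Cl5.

The drawn change is `CO[B-:8](OC)([c:4]1ccccc1Cl)[N:7](C)[Cl:5]>>CO[B:8](OC)[N:7](C)[c:4]1ccccc1Cl.[Cl-:5]`.

As drawn, from left to right, this step is a shift of carbon from boron to nitrogen with loss of chloride.

The bond C4-N7 forms, and the bonds C4-B8 and N7-Cl5 break. On the right, boron is neutral and holds the two methoxy groups and N7, while N7 holds the methyl group and the ring.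

The forecaster reasoned that the weak nitrogen-chlorine bond made N7 an electrophilic centre. It pictured the ring bridging boron and nitrogen as chloride left. The two methoxy groups should make boron somewhat less electron-rich than alkyl groups would, and that should slow the push of the aryl group a little. The ring chlorine should make the carbon at C4 slightly less nucleophilic. The forecaster expected a facile climb all the same, with these effects adding only a small nudge.

For the energy of the step, the forecaster reasoned that a carbon-boron bond and a weak nitrogen-chlorine bond would be traded for a strong carbon-nitrogen bond and a strong boron-nitrogen bond with pi character. It judged the product very stable. It expected the freed chloride to be well solvated and the reaction to run strongly downhill.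

Now to the calculation: what follows is electronic energy at ωB97M-V/def2-TZVP on geometries from B3LYP-D3(BJ)/ma-def2-SVP (with p functions on hydrogen) in a conductor-like polarizable continuum model of tetrahydrofuran, with each barrier counted from the reactant at its lowest located minimum, wherever nothing else is named; the geometries were optimised in that medium too. The saddle point stands at a 25.1 kcal/mol barrier in electronic energy above the reactant at its lowest located minimum at ωB97M-V/def2-TZVP//B3LYP-D3(BJ)/ma-def2-SVP (with p functions on hydrogen) in a conductor-like polarizable continuum model of tetrahydrofuran. On the height of this climb, the blind forecast of 14.0 kcal/mol for the barrier in electronic energy above the reactant at its lowest located minimum at ωB97M-V/def2-TZVP//B3LYP-D3(BJ)/ma-def2-SVP (with p functions on hydrogen) in a conductor-like polarizable continuum model of tetrahydrofuran lies 11.1 kcal/mol under the calculated value.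

The path has a starting point of its own, the minimum at its reactant end. Counted from there, the same saddle point has a 20.9 kcal/mol barrier in electronic energy above the minimum at the reactant end of the path at ωB97M-V/def2-TZVP//B3LYP-D3(BJ)/ma-def2-SVP (with p functions on hydrogen) in a conductor-like polarizable continuum model of tetrahydrofuran.

Next comes the method, with the structures left as they are. Keeping the structures of the saddle point and of the minima on both sides as B3LYP-D3(BJ)/ma-def2-SVP (with p functions on hydrogen) gave them, the barrier in electronic energy above the reactant at its lowest located minimum in a conductor-like polarizable continuum model of tetrahydrofuran is 14.7 kcal/mol at B3LYP-D3(BJ)/ma-def2-SVP (with p functions on hydrogen), 17.1 kcal/mol at B3LYP-D3(BJ)/def2-TZVP, 21.2 kcal/mol at PBE0-D3(BJ)/def2-TZVP, 23.6 kcal/mol at ωB97X-D/def2-TZVP and 25.1 kcal/mol at ωB97M-V/def2-TZVP.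

That leaves where the step leads. The path ends with a -68.1 kcal/mol reaction energy in electronic energy between the minima at the two ends of the path at ωB97M-V/def2-TZVP//B3LYP-D3(BJ)/ma-def2-SVP (with p functions on hydrogen) in a conductor-like polarizable continuum model of tetrahydrofuran. The same path shows a -76.6 kcal/mol reaction energy in electronic energy between the minima at the two ends of the path at B3LYP-D3(BJ)/ma-def2-SVP (with p functions on hydrogen) in a conductor-like polarizable continuum model of tetrahydrofuran. The two sides have a -60.6 kcal/mol reaction energy in electronic energy between the separate, relaxed molecules of the two sides at ωB97M-V/def2-TZVP//B3LYP-D3(BJ)/ma-def2-SVP (with p functions on hydrogen) in a conductor-like polarizable continuum model of tetrahydrofuran. The blind forecast of -50.0 kcal/mol for the reaction energy in electronic energy between the separate, relaxed molecules of the two sides at ωB97M-V/def2-TZVP//B3LYP-D3(BJ)/ma-def2-SVP (with p functions on hydrogen) in a conductor-like polarizable continuum model of tetrahydrofuran lies 10.6 kcal/mol over the calculated value.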